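A: Start with the drawing, `N[C:9](=O)[O:2]/[CH:1]=[CH:5]/O`. C9 is a carbonyl carbon that carries an amino group and is tied through O2 to C1. C1 is one end of a carbon-carbon double bond, and C5, the other end, bears a hydroxyl group.

B: And the product?

A: `N[C:9](=O)[C@@H:5](O)[CH:1]=[O:2]`. The carbamoyl group has moved from oxygen to carbon. C9-C5 forms and C9-O2 breaks. C1-O2 rises to a double bond, which gives an aldehyde, and C1-C5 drops to a single bond.

B: Then the reacting atoms are C9, O2, C1 and C5, a ring of four atoms at the transition state. What would somebody say who had only the drawings?

A: A forecaster tried it blind. The forecaster reasoned that C5 should act as a nucleophilic carbon toward the carbonyl carbon C9. It expected the carbon-carbon bond to begin forming first, and it expected the bond from C9 to O2 to lengthen only afterwards.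

B: Addition and then elimination, in its view?

A: Yes. The forecaster pictured a single transition state on a path that would run in two stages. It expected that transition state to be central. The forecaster argued that the four-membered arrangement and the amino group on C9 would cost energy, and it expected a barrier to go with that.

B: Before any numbers, the conventions.

A: For the energies, unless something else is named, an energy here is an electronic energy at B3LYP-D3(BJ)/def2-SVP in the gas phase, and a barrier is counted from the minimum at the reactant end of the path. For the bonds, by bond order is meant the Wiberg bond order in the IAO basis, by charge the IAO charge.

B: Then walk the path from the reactant end. Where do C9 and its two partners stand at the start of the stretch?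

A: 2% into the stretch of the path in which the bonds change, the electronic energy at B3LYP-D3(BJ)/def2-SVP in the gas phase stands at 25.2 kcal/mol above the minimum at the reactant end of the path; C9-C5 is 2.66 Å long (bond order 0.02), C9-O2 is 1.43 Å long (0.88).

B: Next I would watch those same two distances at the top of the profile. Where is the top?

A: The transition state lies at 35% of the stretch of the path in which the bonds change. At that place, 35% into the stretch of the path in which the bonds change, the electronic energy at B3LYP-D3(BJ)/def2-SVP in the gas phase stands at 66.2 kcal/mol above the minimum at the reactant end of the path; C9-C5 is 2.42 Å long (bond order 0.12), C9-O2 is 1.95 Å long (0.25).

B: Which of the two bonds has come further there?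

A: C9-O2 is further along than C9-C5 at the transition state. The midpoints of the two changes are also located: C9-O2 is half changed at 24% of the stretch of the path in which the bonds change, and C9-C5 is half changed at 72% of that stretch.

B: Now the sequence against the blind attempt.

A: The blind forecast that C9-C5 would change before C9-O2 along the path does not hold: along the path C9-O2 changes before C9-C5.

B: And the number of stages?

A: The forecast that the path would run in two stages does not hold: the path runs in one stage.

B: What about the position of the saddle point?

A: On that count, the forecast that the transition state would be central holds: judged by how far the bond changes have come, the transition state is central.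

B: Then the height of the climb.

A: The path's own profile has a barrier in electronic energy above the minimum at the reactant end of the path at B3LYP-D3(BJ)/def2-SVP in the gas phase that comes to 66.2 kcal/mol. A single-point check on the same geometries yields a barrier in electronic energy above the minimum at the reactant end of the path at ωB97M-V/def2-TZVP//B3LYP-D3(BJ)/def2-SVP in the gas phase that comes to 68.6 kcal/mol.

B: Set that beside the blind value.

A: As for the height, the blind forecast of 36.0 kcal/mol for the barrier in electronic energy above the minimum at the reactant end of the path at B3LYP-D3(BJ)/def2-SVP in the gas phase lies 30.2 kcal/mol under the calculated value.

B: Finish the walk. Look at C9 and C5 at the far end of the stretch, and at the gap from C9 to O2.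

A: 100% into the stretch of the path in which the bonds change, the electronic energy at B3LYP-D3(BJ)/def2-SVP in the gas phase stands at 16.3 kcal/mol above the minimum at the reactant end of the path; C9-C5 is 1.67 Å long (bond order 0.82), C9-O2 is 2.66 Å long (0.02).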